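In the reaction `c1(O)c2C[C@@H]([C@H](c2ccc1O)CC(c1ccc(OC[CH:4]=[CH2:1])[c:9]c1OC)=O)C(C)(C)O>>CC([C@H]1Cc2c(O)c(ccc2[C@@H]1CC(c1c([c:9]2c(cc1)OC[C@@H:4]2[CH2:1])OC)=O)O)(C)O`, C9 is a ring carbon bearing the unpaired electron, and its two ring neighbours carry oxygen: one the methoxy group, the other the allyloxy chain. C4 is the internal alkene carbon of that chain, bonded to the methylene next to oxygen, and C1 is its terminal methylene.

As drawn, the step is an attack of an aryl radical on an allyl group that makes a five-membered ring. The new bond C4-C9 forms, and C1-C4, a double bond in the reactant, becomes single in the product.

The forecaster reasoned that an aryl sigma radical would be very reactive. It expected the new carbon-carbon sigma bond to be much stronger than the lost alkene pi bond. It judged that the transition state should come early. The forecaster thought that freezing rotations in the closing chain would add to the free energy barrier. The forecaster expected the forming C4-C9 bond to stay long in so early a transition state. It thought the tether's geometric demands should keep the separation close to that of aryl radical additions to alkenes.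

Both energies and geometries were computed with OrbMol v2, a neural network potential. Gas-phase free energy (Grimme's treatment of low modes, 1 atm and 298 K) is meant, counted from the path's first minimum.

The alkene bond comes out with C1-C4 at 1.32 Å at the reactant end of the path. For the ring-closing contact the calculation gives C4-C9 measuring 2.27 Å in the transition structure, beside a C1-C4 distance of 1.35 Å in the transition structure. On the forming bond, the forecast of 2.28 Å for C4-C9 lay 0.01 Å too long. The new ring carries C4-C9 measuring 1.52 Å in the path's last minimum, with C1-C4 at 1.49 Å at the product end.

How high is the step? The free energy profile has a barrier that comes to 3.7 kcal/mol. The blind forecast of 6.5 kcal/mol for the barrier lay 2.8 kcal/mol too high. The balance of the step is a reaction energy that comes to -29.9 kcal/mol between the two end minima. The path was traced from one starting conformer. The potential was built to copy ωB97M-V/def2-TZVPD.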